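In the step `C[C:5]#[N+:8][N-:6]/[CH:9]=[N:3]/C(F)F>>C[c:5]1[n:8][n:6][cH:9][n:3]1C(F)F`, a methyl group sits on C5 and a difluoromethyl group on N3. The step drawn here, read from left to right, is a ring closure of an N-imidoyl nitrile imine to a 4H-1,2,4-triazole. The reactant is an open chain with C5 at one end of its backbone and N3 at the other. C5 is joined to N8 by a triple bond, and N3 is joined to C9 by a double bond. N8 bears a formal positive charge and N6 a formal negative charge, and the molecule as a whole is neutral. The product is a five-membered ring and carries no formal charges. The new bond is C5-N3, which closes that ring, and no bond of the reactant is gone. Written with alternating single and double bonds, the ring shows three further changes of the drawing: C5-N8 drops to a double bond, N6-C9 rises to a double bond, and C9-N3 drops to a single bond. Both reaction energies are taken between the reactant and the product, each at its lowest located minimum, the reactant side's energy being taken off the product side's; the class is one in which one molecule becomes another; energies, geometries and harmonic frequencies alike come from B3LYP-D3(BJ)/def2-SVP, gas phase. A correction of +2.0 kcal/mol leads from this step's reaction energy of -45.9 kcal/mol in electronic energy to -43.9 kcal/mol with zero-point energy. Every vibration keeps some energy even at absolute zero, its zero-point energy; as many molecules leave as entered, and what changes is how stiff the vibrations are. Across all classes, over 14,077 computed steps in which one molecule becomes another (none larger than 26 non-hydrogen atoms), the correction has a median of 0.0 kcal/mol, and four in five lie between -0.9 kcal/mol and +1.8 kcal/mol; for any such step of a class not counted here the electronic reaction energy stands as the estimate; margin 1.8 kcal/mol. Within the class, over 33 counted steps, the correction has its median at +2.3 kcal/mol; +2.1 kcal/mol to +2.9 kcal/mol holds four of five; this step lies under that range. The class's rule gives a further step's reaction energy with zero-point energy as its electronic reaction energy plus 2.3 kcal/mol, give or take 0.6 kcal/mol, as far as that range reaches from the median; neither margin says how accurate a reaction energy is at this level: each measures the spread of the correction. This step by the coarser rule: -45.9 kcal/mol unchanged, against -43.9 kcal/mol from the calculation, a gap of 2.0 kcal/mol, outside that rule's margin of 1.8 kcal/mol. The class's rule, worked likewise: -45.9 kcal/mol plus 2.3 kcal/mol gives -43.6 kcal/mol, 0.3 kcal/mol from the computed -43.9 kcal/mol, inside the class's margin of 0.6 kcal/mol; on this step the class's rule is the closer of the two; a step beyond the end of the class's range that lies nearer the median can still lie inside the class's margin, which is that range's longer side.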